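Bonds to account for in `C[C@]1([N+](=O)[O-])C[C@H:1]2[CH:3]=[CH:9][C@@H:7]1[C:5](=O)[O:4]2>>O=[C:5]=[O:4].C[C@]1([N+](=O)[O-])C[CH:1]=[CH:3][CH:9]=[CH:7]1`: C7-C5 and C1-O4 break. Reading the left side, C1 and C7 are the two bridgeheads of a bicycle with three bridges of two atoms each. One bridge is the C9-C3 double bond. One is C5, with its carbonyl oxygen, joined to O4. The third is a methylene on C1 plus the quaternary carbon on C7, and that quaternary carbon carries the methyl and the nitro group and keeps both. Any two of those bridges close a six-membered ring.

Once C7-C5 and C1-O4 are gone, C5 leaves with O4 and its carbonyl oxygen as carbon dioxide, and O4-C5 rises to a double bond. In the ring left behind, C7-C9 rises to a double bond, C3-C1 rises to a double bond, and C9-C3 drops to a single bond. That remaining ring holds two double bonds.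

The step drawn here, read from left to right, is a retro-Diels-Alder loss of carbon dioxide from the bicyclic adduct of a 2-pyrone and an alkene.

The saddle point and the minima on both sides were optimised at B3LYP-D3(BJ)/def2-SVP, and every other level here is a single point on those geometries. Open questions for later me: how high is the barrier at the geometry's own level, and what does going to each of the other two levels do to it? Convention for these notes: the setting, unless another is named: electronic energy, B3LYP-D3(BJ)/def2-SVP, the gas phase; a barrier is measured from the reactant at its lowest located minimum.

Shifts come before the barriers, one level at a time. Same basis set, new functional: going from B3LYP-D3(BJ)/def2-SVP to ωB97X-D/def2-SVP//B3LYP-D3(BJ)/def2-SVP, in electronic energy in the gas phase, raises the barrier, counted from the reactant at its lowest located minimum, by 7.3 kcal/mol. Now the functional and the basis set both change: going from B3LYP-D3(BJ)/def2-SVP to ωB97X-D/def2-TZVP//B3LYP-D3(BJ)/def2-SVP, in electronic energy in the gas phase, raises the barrier, counted from the reactant at its lowest located minimum, by 5.2 kcal/mol.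

For the barriers themselves, in the same order of levels, with the saddle point and the minima on both sides kept as optimised at B3LYP-D3(BJ)/def2-SVP, the barrier in electronic energy above the reactant at its lowest located minimum in the gas phase comes to 30.7 kcal/mol at B3LYP-D3(BJ)/def2-SVP, 38.0 kcal/mol at ωB97X-D/def2-SVP and 35.9 kcal/mol at ωB97X-D/def2-TZVP.

One more question: where do carbon dioxide and the ring product end up against the reactant, level by level? Starting from the geometry's own level, the step comes with a -4.2 kcal/mol reaction energy between the separate, relaxed molecules of the two sides, in electronic energy at B3LYP-D3(BJ)/def2-SVP in the gas phase. Next stands a -0.6 kcal/mol reaction energy between the separate, relaxed molecules of the two sides, in electronic energy at ωB97X-D/def2-SVP//B3LYP-D3(BJ)/def2-SVP in the gas phase. The third entry is a -6.7 kcal/mol reaction energy between the separate, relaxed molecules of the two sides, in electronic energy at ωB97X-D/def2-TZVP//B3LYP-D3(BJ)/def2-SVP in the gas phase.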